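`C[C:7](=[O:4])[C:3](C)(O)[C:9](C)=O`

How much does the barrier of this step change when I pick another level of theory?

A ring of four atoms, C3, C7, O4 and C9, holds the changing bonds at the saddle point of this step: `C[C:7](=[O:4])[C:3](C)(O)[C:9](C)=O>>C/[C:7]([O:4][C:9](C)=O)=[C:3](\C)O`. Let us read it patiently from the structures. In the reactant, C3 carries a methyl group, a hydroxyl group and the two carbonyl carbons C7 and C9, and O4 is the carbonyl oxygen on C7. In the product, O4 stands between C7 and C9, and C9 keeps its own carbonyl oxygen and its methyl group. So C9-O4 forms and C3-C9 breaks. C3-C7 rises to a double bond, and C7-O4 drops to a single bond.

Your question needs one thing settled. The saddle point and the minima on both sides were optimised at B3LYP-D3(BJ)/def2-SVP. M06-2X/def2-TZVP and ωB97M-V/def2-TZVP are single points on those structures. That leaves some open questions. What does going to M06-2X/def2-TZVP do to the barrier, and what does going to ωB97M-V/def2-TZVP do? Once those shifts are known, how high is the barrier at each of the three levels, and what becomes of the reaction energy?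

Before any number, we need the convention. Unless something else is named, an energy here is an electronic energy at B3LYP-D3(BJ)/def2-SVP in the gas phase, and a barrier is counted from the minimum at the reactant end of the path.

Start with the first single-point level. Set against B3LYP-D3(BJ)/def2-SVP, M06-2X/def2-TZVP//B3LYP-D3(BJ)/def2-SVP raises the barrier, counted from the minimum at the reactant end of the path, by 3.5 kcal/mol, both in electronic energy in the gas phase.

Now the second single-point level. Set against B3LYP-D3(BJ)/def2-SVP, ωB97M-V/def2-TZVP//B3LYP-D3(BJ)/def2-SVP raises the barrier, counted from the minimum at the reactant end of the path, by 2.7 kcal/mol, both in electronic energy in the gas phase.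

With the shifts in hand, we can turn to the barriers themselves, taking the levels in the same order with the geometry's own level in front. Keeping the structures of the saddle point and of the minima on both sides as B3LYP-D3(BJ)/def2-SVP gave them, the barrier in electronic energy above the minimum at the reactant end of the path in the gas phase is 54.2 kcal/mol at B3LYP-D3(BJ)/def2-SVP, 57.7 kcal/mol at M06-2X/def2-TZVP and 56.9 kcal/mol at ωB97M-V/def2-TZVP.

The reaction energy is the question still open, and the order of levels stays as it was. The calculation gives a 6.0 kcal/mol reaction energy in electronic energy between the minima at the two ends of the path at B3LYP-D3(BJ)/def2-SVP in the gas phase. The first single-point level brings a 4.9 kcal/mol reaction energy in electronic energy between the minima at the two ends of the path at M06-2X/def2-TZVP//B3LYP-D3(BJ)/def2-SVP in the gas phase. The second brings a 7.1 kcal/mol reaction energy in electronic energy between the minima at the two ends of the path at ωB97M-V/def2-TZVP//B3LYP-D3(BJ)/def2-SVP in the gas phase.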